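`CO/[CH:9]=[CH:4]/[CH:3]=[CH:8]/C.C[C:6]#[C:2]C#N>>CO[C@H:9]1[CH:4]=[CH:3][C@@H:8](C)[C:6](C)=[C:2]1C#N`

`COC/[CH:9]=[CH:4]/[CH:3]=[CH:8]/C.C[C:6]#[C:2]C#N>>COC[C@H:9]1[CH:4]=[CH:3][C@@H:8](C)[C:6](C)=[C:2]1C#N`

The two reactions shown share their class: either one, taken from left to right as drawn, is a Diels-Alder reaction with an alkyne as the dienophile.

The single change is the group on C9: a methoxy group in the methoxy member, a methoxymethyl group in the methoxymethyl member. The left-hand side of each reaction holds two separate molecules. One is an open chain with the double bonds C4-C9 and C8-C3, joined through C3-C4, and with a methyl group on C8. The other is an alkyne with the triple bond C6-C2, bearing a methyl group on C6 and a cyano group on C2. The right-hand side of each holds one molecule, a six-membered ring of C9, C4, C3, C8, C6 and C2. Two bonds form in both members: C8-C6 and C9-C2. As drawn, no connection between two atoms is gone. C4-C9 and C8-C3 each drop to a single bond, C6-C2 drops to a double bond, and C3-C4 rises to a double bond. The varied group sits on C9 on both sides, so it stands directly on an atom whose bonds change, at a chain end on the left and on a ring carbon bonded to C2 on the right. In the methoxy member the oxygen is attached to C9; in the methoxymethyl member a methylene carbon stands between C9 and the oxygen.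

Either member's reaction energy is a difference between the separate, relaxed molecules of the two sides: right-hand side less left-hand side; neither the kind of energy nor the level changes: each number is an electronic reaction energy at B3LYP-D3(BJ)/def2-SVP; lower means more negative or less positive, and a lower member is named only where the two differ by more than 1.0 kcal/mol; reactants and products keep their gas-phase structures, and the solvent model is applied to these in a single-point calculation. The reaction energies in the gas phase are -53.7 kcal/mol (the methoxy member) and -60.6 kcal/mol (the methoxymethyl member): a difference of 6.9 kcal/mol, and the methoxymethyl member lies lower. Taken in a conductor-like polarizable continuum model of toluene, the reaction energy is -53.4 kcal/mol in the methoxy member's case and -59.8 kcal/mol in the methoxymethyl member's; the difference comes to 6.4 kcal/mol, and the lower value belongs to the methoxymethyl member. On paper, the methoxymethyl member's reaction forwards and the methoxy member's backwards add up to an exchange, whose energy is the methoxymethyl member's reaction energy less the methoxy member's. The methoxy member's reaction energy shifts by +0.3 kcal/mol between the gas phase and the conductor-like model of toluene; the methoxymethyl member's shifts by +0.8 kcal/mol; that takes the difference from -6.9 kcal/mol to -6.4 kcal/mol: a change of 0.5 kcal/mol. From 157 reactions of this class 112 pairs were formed and counted: a reaction energy shifts by 0.5 kcal/mol in the median, a difference by 0.2 kcal/mol (sizes only); eight in ten differences change by 0.4 kcal/mol at most; a lower member is named in the gas phase in 92 pairs; in the conductor-like model of toluene that member stays lower in 87, gives way in none, and the call is too close in 5; the pairs counted for the class include this pair. In the case of one more pair from this class, no correction is applied: the difference in the gas phase is taken over in the conductor-like model of toluene, and eight times out of ten that misses by 0.4 kcal/mol or less; of the 92 ranked pairs the ranking survives in 87; single reaction energies are shifted at least twice as much, 0.5 kcal/mol against 0.2 kcal/mol in the median; the 0.4 kcal/mol reflects how the differences scatter, not how accurate the continuum model is. In this pair the difference changes by 0.5 kcal/mol, outside the rule's 0.4 kcal/mol; the ranking is the same both times: the methoxymethyl member lies lower in the gas phase and in the conductor-like model of toluene.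

How often such an estimate holds was counted on some computed cases of the class; for further cases it may hold less often.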